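`CO[C:9](C)=[C:2]=O.C1CC([CH:5]=[O:3])C1`

Ketene partner: C9 carries a methoxy group and a methyl group and is double-bonded to C2, and C2 carries a doubly bonded oxygen of its own. Aldehyde partner: C5 carries one hydrogen and a cyclobutyl ring and is double-bonded to O3. With those labels the step as drawn is `CO[C:9](C)=[C:2]=O.C1CC([CH:5]=[O:3])C1>>CO[C@@:9]1(C)[C:2](=O)[O:3][C@@H:5]1C1CCC1`.

Now read across the arrow, atom by atom. On the right C9 is bonded to C5, and C2 is bonded to O3. So C9-C5 forms and C2-O3 forms: two new bonds in the same step. C9-C2 drops to a single bond, and C5-O3 drops to a single bond. The methoxy and methyl groups stay on C9, the hydrogen and the cyclobutyl ring stay on C5, and the oxygen already on C2 stays there as a carbonyl oxygen. Neighbour count, as a check: C9 goes from three neighbours to four, C5 from three to four, C2 from two to three, O3 from one to two.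

The product holds two four-membered rings: the carbocycle that the aldehyde brought in and a new lactone ring with one oxygen in it. Going round the new ring: C2, O3, C5, C9, and back to C2. C9 ends up with four different groups on it: methoxy, methyl, C2 and C5. C5 also ends up with four different groups: hydrogen, cyclobutyl, O3 and C9. Both are stereocentres in the drawn product, each with its configuration specified. One saddle point links the two partners to this lactone.

No structure was relaxed in a solvent: each number there rests on single points at the gas-phase geometries and is set against the gas phase; energies are electronic, at B3LYP-D3(BJ)/def2-SVP, the barrier counted from the complex of the two partners; 0.5 kcal/mol or less counts as about the same. For this step the calculation finds a barrier of 16.8 kcal/mol in the gas phase. Acetonitrile lowers the barrier by 0.3 kcal/mol in the conductor-like model and lowers it by 0.3 kcal/mol in SMD: both count as about the same as in the gas phase. Toluene lowers the barrier by 0.1 kcal/mol in the conductor-like model and leaves it unchanged to the tenth of a kcal/mol in SMD: both count as about the same as in the gas phase. In the conductor-like model the barrier comes out about the same in acetonitrile and in toluene: 0.2 kcal/mol apart. By charge is meant the IAO charge. The labelled atoms are, as drawn, the two ketene carbons C9 and C2 and the aldehyde carbon C5 with its oxygen O3; C9-C5 and C2-O3 are the new bonds, and C9-C2 and C5-O3 each drop to a single bond. Signs aside, the labelled atoms bear about as much charge at the transition state as at the reactant end of the path. Take 100 steps computed alike whose labelled atoms bear about as much charge, signs aside, at the transition state: acetonitrile in the conductor-like model lowers the barrier in 54 of them, leaves it about the same in 33 and raises it in 13; this step is among the 33 with about the same barrier; in SMD acetonitrile leaves this step's barrier about the same.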